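`O=C1CC[N+:8](=[CH2:4])[N-:6]1.CC(=O)OCC[C:2]#[CH:1]`

Bonds to make: C4-C1 and N6-C2, in `O=C1CC[N+:8](=[CH2:4])[N-:6]1.CC(=O)OCC[C:2]#[CH:1]>>CC(=O)OCC[C:2]1=[CH:1][CH2:4][N:8]2CCC(=O)[N:6]21`. Two bonds form, and each joins an atom of one molecule to an atom of the other. C4-N8 drops to a single bond. C1-C2 is drawn triple on the left of the arrow and double on the right.

As drawn, from left to right, this step is a 1,3-dipolar cycloaddition of an azomethine imine to an alkyne.

Now the structures, atom by atom. `[CH2:4]=[N+:8]1CCC(=O)[N-:6]1` is a five-membered ring made of a carbonyl carbon, two methylene carbons and two nitrogens. N8 carries the formal positive charge and holds C4, a methylene end, by a double bond outside the ring. N6 carries the formal negative charge, sits right beside N8 and is bonded to the carbonyl carbon. So the reacting ends of this molecule are C4 and N6, with N8 between them. In `[CH:1]#[C:2]CCOC(C)=O`, C1 is the alkyne carbon that bears the hydrogen, and C2 is the alkyne carbon that bears the side chain: two methylene groups, then the oxygen of the ester group. The drawn pairing puts C4 on C1, the carbon with the hydrogen, and N6 on C2, the carbon with the chain. In `CC(=O)OCC[C:2]1=[CH:1][CH2:4][N:8]2CCC(=O)[N:6]12`, C1, C2, C4, N8 and N6 make up a new ring that shares N6 and N8 with the old one. C1 and C2 are joined by a double bond, C2 holds the chain and is bonded to N6, and C4 is now a methylene carbon between N8 and C1.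

Two things are open: the position of the transition state and the order of the two new bonds. Before any number, a note to self: unless the sentence names something else, read every energy as electronic energy at B3LYP-D3(BJ)/def2-SVP in the gas phase and every barrier as measured from the complex of the two partners. Also, by bond order is meant the Wiberg bond order in the IAO basis, by charge the IAO charge.

Where does the transition state lie? The transition state lies at 32% of the stretch of the path in which the bonds change. The pairs to watch there are C4 with C1 and N6 with C2. 32% into the stretch of the path in which the bonds change, the electronic energy at B3LYP-D3(BJ)/def2-SVP in the gas phase stands at 15.3 kcal/mol above the complex of the two partners; C4-C1 is 2.13 Å long (bond order 0.37), N6-C2 is 2.41 Å long (0.20).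

How high is the climb? The calculation puts it at a barrier of 15.3 kcal/mol at B3LYP-D3(BJ)/def2-SVP in the gas phase, in electronic energy, above the complex of the two partners. Beside that stands a barrier of 18.3 kcal/mol at ωB97M-V/def2-TZVP//B3LYP-D3(BJ)/def2-SVP in the gas phase, in electronic energy, above the complex of the two partners.

How far have the bond changes come at the transition state? Judged by how far the bond changes have come at the transition state, 27% on average (under 40% early, over 60% late), the transition state is early; the per cent of the stretch says where it lies on the way, which is another measure.

Which new bond has come further there, C4-C1 or N6-C2? At the transition state, C4-C1 is further along than N6-C2.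

And do C4-C1 and N6-C2 change together or one after the other? Along the path N6-C2 lags behind C4-C1. C4-C1 has made half of its change by 40% of the stretch of the path in which the bonds change, and N6-C2 has made half of its change by 63% of that stretch. Along the path the bonds change in one stage.

Looking at C4-C1 and N6-C2 again, 98% into the stretch of the path in which the bonds change, the electronic energy at B3LYP-D3(BJ)/def2-SVP in the gas phase stands at 37.0 kcal/mol below the complex of the two partners; C4-C1 is 1.53 Å long (bond order 1.00), N6-C2 is 1.53 Å long (0.96). The point at 98% of that stretch is not the path's end: its energy stands 12.0 kcal/mol above the minimum at the product end of the path. The step has a -49.0 kcal/mol reaction energy at B3LYP-D3(BJ)/def2-SVP in the gas phase, in electronic energy, between the minima at the two ends of the path.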